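The groups beside the reacting atoms can be read directly from the drawn reaction, `C[C@]1(C(F)(F)F)C[C@@H:3]2[N:2]=[N:7][C@H:5]1[CH:8]=[N:4]2>>C[C@]1(C(F)(F)F)C[CH:3]=[N:4][CH:8]=[CH:5]1.[N:7]#[N:2]`. C3, C5 and C8 each carry one hydrogen. C3 is joined to a methylene carbon, and C5 to the quaternary carbon that bears a methyl group and a trifluoromethyl group. Those two substituents thus stand one bond away from C5 and two bonds away from C3 by way of the carbon bridge, and neither stands on a reacting atom. C3 and C5 are the bridgeheads of the reactant, linked by three bridges of two atoms each: N2 with N7, N4 with C8, and the methylene carbon with the quaternary carbon. Two bonds break, C5-N7 and N2-C3, and N7 and N2 leave as dinitrogen, with N2-N7 rising to a triple bond. In the remaining ring of six atoms, C3-N4 rises to a double bond, C5-C8 rises to a double bond, and N4-C8 drops to a single bond. The step drawn here, read from left to right, is a retro-Diels-Alder loss of dinitrogen from the bicyclic adduct of an azine and an alkene.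

The saddle point and the minima on both sides were optimised at B3LYP-D3(BJ)/def2-SVP, and each further level named here is a single point on those geometries. What does a change of level do to the barrier of this one saddle point? How high is that barrier at each level? And what separates the two sides of the reaction in energy?

What follows is electronic energy at B3LYP-D3(BJ)/def2-SVP in the gas phase wherever nothing else is named, with each barrier counted from the reactant at its lowest located minimum. Take first the level that carries the same functional name with another basis set. In electronic energy in the gas phase, the change from B3LYP-D3(BJ)/def2-SVP to B3LYP-D3(BJ)/6-31G(d)//B3LYP-D3(BJ)/def2-SVP moves the barrier, counted from the reactant at its lowest located minimum, by 0.1 kcal/mol, which counts as about the same. The remaining level differs in both functional and basis set. In electronic energy in the gas phase, the change from B3LYP-D3(BJ)/def2-SVP to M06-2X/def2-TZVP//B3LYP-D3(BJ)/def2-SVP raises the barrier, counted from the reactant at its lowest located minimum, by 1.9 kcal/mol.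

With the shifts stated, the barriers themselves can be set out in the same order. The barrier in electronic energy above the reactant at its lowest located minimum in the gas phase, always with the saddle point and the minima on both sides as optimised at B3LYP-D3(BJ)/def2-SVP, comes to 7.7 kcal/mol at B3LYP-D3(BJ)/def2-SVP, 7.6 kcal/mol at B3LYP-D3(BJ)/6-31G(d) and 9.6 kcal/mol at M06-2X/def2-TZVP.

The last question concerns the two ends of the step, `C[C@]1(C(F)(F)F)C[C@H]2N=C[C@@H]1N=N2` on one side and `C[C@@]1(C(F)(F)F)C=CN=CC1` with `N#N` on the other. For this pair the calculation arrives at a reaction energy of -32.3 kcal/mol in electronic energy between the separate, relaxed molecules of the two sides at B3LYP-D3(BJ)/def2-SVP in the gas phase. Next comes a reaction energy of -30.2 kcal/mol in electronic energy between the separate, relaxed molecules of the two sides at B3LYP-D3(BJ)/6-31G(d)//B3LYP-D3(BJ)/def2-SVP in the gas phase. The final entry is a reaction energy of -37.8 kcal/mol in electronic energy between the separate, relaxed molecules of the two sides at M06-2X/def2-TZVP//B3LYP-D3(BJ)/def2-SVP in the gas phase.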